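`C=C[CH2:6][CH2:7][O:3][C:2](SC)=[S:4]>>C=C[CH:6]=[CH2:7].CS[C:2](=[O:3])[SH:4]`

`CS[C:2](=[S:4])[O:3][CH2:7][CH2:6]C(F)(F)F>>CS[C:2]([SH:4])=[O:3].FC(F)(F)[CH:6]=[CH2:7]`

Read from left to right, both reactions drawn here are of one class: each is a Chugaev elimination.

One change separates the two structures: the group on O3 is a but-3-enyl chain in the but-3-enyl member and a 3,3,3-trifluoropropyl chain in the 3,3,3-trifluoropropyl member. Each molecule is a methyl xanthate: C2 carries a methylthio group, a double bond to S4 and a single bond to O3, and O3 is joined to the methylene carbon C7. C7 is joined to C6, another methylene carbon, which holds H6. What differs stands on C6: a vinyl group in the but-3-enyl member, a trifluoromethyl group in the 3,3,3-trifluoropropyl member. In both reactions the H6-S4 bond forms, while the H6-C6 and C7-O3 bonds break. C6-C7 rises to a double bond, O3-C2 rises to a double bond, and C2-S4 drops to a single bond. The changed group is therefore bonded directly to an atom that gives up a bond. At the transition state H6, C6, C7, O3, C2 and S4 form a ring of six atoms. The but-3-enyl member gives butadiene and the 3,3,3-trifluoropropyl member gives trifluoropropene. Both give the same second product, in which C2 bears the methylthio group, a double bond to O3 and S4, now carrying the former H6.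

Two barriers that lie 1.0 kcal/mol or less apart count as too close to call; all barriers here come from one level, B3LYP-D3(BJ)/def2-SVP, in the gas phase; one set of geometries, from B3LYP-D3(BJ)/def2-SVP, serves both kinds of energy, and the harmonic frequencies come from there too; a barrier means, for both members, the height above the reactant at its lowest located minimum; zero-point-corrected means that the zero-point energy of the harmonic vibrations is added to the electronic energy.

In electronic energy, the but-3-enyl member has a barrier of 38.3 kcal/mol and the 3,3,3-trifluoropropyl member one of 41.1 kcal/mol: the but-3-enyl member has the lower barrier, by 2.8 kcal/mol.

In the zero-point-corrected energy one finds a barrier of 33.5 kcal/mol for the but-3-enyl member and of 35.9 kcal/mol for the 3,3,3-trifluoropropyl member; the gap is 2.4 kcal/mol, and the lower barrier is the but-3-enyl member's.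

Going from electronic energy to the zero-point-corrected energy, the barrier of the but-3-enyl member moves by -4.8 kcal/mol, that of the 3,3,3-trifluoropropyl member by -5.2 kcal/mol; taken as the 3,3,3-trifluoropropyl member's barrier less the but-3-enyl member's, the gap is +2.8 kcal/mol in electronic energy and +2.4 kcal/mol in the zero-point-corrected energy, a move of 0.4 kcal/mol.

Across 75 counted pairs of 92 reactions in this class, a single barrier moves by a median of 4.6 kcal/mol, the gap of a pair by a median of 0.3 kcal/mol, signs left aside; eight of ten gaps stay within 0.6 kcal/mol; among the 56 pairs with a called gap in electronic energy the order is the same in the zero-point-corrected energy for 53, the other way round for none and too close to call for 3; this pair is one of those counted.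

As for a further pair of this class, the gap in the zero-point-corrected energy is estimated as the gap in electronic energy, plus or minus 0.6 kcal/mol in eight cases of ten; against a gap's 0.3 kcal/mol, a barrier's own median move is 4.6 kcal/mol: twice as much or more; none of these numbers says how accurate the harmonic treatment is.

For this pair the gap's move is 0.4 kcal/mol: within the 0.6 kcal/mol that covers eight cases of ten; the but-3-enyl member has the lower barrier in electronic energy and in the zero-point-corrected energy alike: the order holds.

How often such an estimate holds was counted on some computed cases of the class; for further cases it may hold less often.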